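The question is how `C=C/C=C\C` and `O=CC1OCCO1` combine along four rival paths, and what barrier each path has.

In `C/[CH:4]=[CH:7]\[CH:9]=[CH2:3]` the methyl group stands on C4 at one end of the diene, and C3 at the other end is a methylene end. In `C1COC([CH:6]=[O:8])O1` the carbonyl group joins C6 and O8, and C6 also carries a five-membered ring with two oxygen atoms. The ortho pairing goes as in `C/[CH:4]=[CH:7]\[CH:9]=[CH2:3].C1COC([CH:6]=[O:8])O1>>C[C@@H:4]1[CH:7]=[CH:9][CH2:3][O:8][C@H:6]1C1OCCO1`: C4-C6 and C3-O8 form. The meta pairing goes as in `C/[CH:4]=[CH:7]\[CH:9]=[CH2:3].C1COC([CH:6]=[O:8])O1>>C[C@@H:4]1[CH:7]=[CH:9][CH2:3][C@H:6](C2OCCO2)[O:8]1`: C3-C6 and C4-O8 form. Either way a ring of six atoms closes, C4-C7 drops to a single bond, C9-C3 drops to a single bond, C7-C9 rises to a double bond, and C6-O8 drops to a single bond. Within each pairing the same bonds change, and the two paths go by the names endo and exo.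

The forecaster reasoned that the methyl group on C4 would enlarge the orbital coefficient at C3. The forecaster expected that C6 would seek that large coefficient, and that the meta pairing would be favoured on this count. It reasoned that C4 would do better bonding to the small O8 than to C6 with its ring. Both ortho paths should therefore lie above both meta paths. The forecaster argued that the ring on C6 would offer no pi system to an endo arrangement, and that exo should lie below endo in each pair. It judged that endo ortho would be the highest of all, because the ring, the inward methyl group and the forming C4-C6 bond would meet in one region.

The setting, unless another is named: electronic energy, ωB97M-V/def2-TZVP//B3LYP-D3(BJ)/def2-SVP, the gas phase, with a barrier measured from the separated molecules. The blind forecast that the barriers would rise in the order the exo meta path, the endo meta path, the exo ortho path and the endo ortho path does not hold: in rising order of the barrier in electronic energy above the separated molecules at ωB97M-V/def2-TZVP//B3LYP-D3(BJ)/def2-SVP in the gas phase: the endo meta path, 22.9 kcal/mol, and the exo meta path, 22.9 kcal/mol, about the same; the endo ortho path, 24.1 kcal/mol; the exo ortho path, 26.6 kcal/mol.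

Take the two meta paths first. The barrier in electronic energy above the separated molecules at ωB97M-V/def2-TZVP//B3LYP-D3(BJ)/def2-SVP in the gas phase of the endo meta path and that of the exo meta path lie 0.0 kcal/mol apart, which counts as about the same. The exo meta path and the endo meta path lie too close to name a winner. For the endo ortho path, the barrier in electronic energy above the separated molecules at ωB97M-V/def2-TZVP//B3LYP-D3(BJ)/def2-SVP in the gas phase of the exo meta path lies 1.2 kcal/mol below that of the endo ortho path. For the exo ortho path, the barrier in electronic energy above the separated molecules at ωB97M-V/def2-TZVP//B3LYP-D3(BJ)/def2-SVP in the gas phase of the exo ortho path lies 3.7 kcal/mol above that of the exo meta path.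

Next come the transition states, where the reacting atoms form a ring of six atoms on all four paths. The bond orders are of Wiberg's kind, in the IAO basis, at B3LYP-D3(BJ)/def2-SVP. The ortho pairing comes up for inspection now: C4-C6 has covered 50% of the way to its product bond order at the transition state of the endo ortho path, and C3-O8 has covered 33% of the way to its product bond order. On the other ortho path, C4-C6 has covered 49% of the way to its product bond order at the transition state of the exo ortho path, and C3-O8 has covered 34% of the way to its product bond order. Counting both new bonds of each path, on average the two forming bonds stand at 42% of their change in bond order at the transition state of the endo ortho path, and on average the two forming bonds stand at 42% of their change in bond order at the transition state of the exo ortho path. As for the position along the path, the transition state of the endo ortho path is central, and the transition state of the exo ortho path is central.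

The meta pairing forms its bonds at the other ends of the diene. Here C3-C6 has covered 46% of the way to its product bond order at the transition state of the exo meta path, and C4-O8 has covered 30% of the way to its product bond order. The calculation shows on the endo side that C3-C6 has covered 47% of the way to its product bond order at the transition state of the endo meta path, and C4-O8 has covered 30% of the way to its product bond order. For the two bonds of each path, on average the two forming bonds stand at 38% of their change in bond order at the transition state of the exo meta path, and on average the two forming bonds stand at 38% of their change in bond order at the transition state of the endo meta path. Placed along the path, the transition state of the exo meta path is early, and the transition state of the endo meta path is early.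

The reaction energies come next, beginning with a reaction energy on the endo ortho path of -31.7 kcal/mol in electronic energy between the separate, relaxed molecules of the two sides at ωB97M-V/def2-TZVP//B3LYP-D3(BJ)/def2-SVP in the gas phase. Beside it stands a reaction energy on the exo meta path of -35.0 kcal/mol in electronic energy between the separate, relaxed molecules of the two sides at ωB97M-V/def2-TZVP//B3LYP-D3(BJ)/def2-SVP in the gas phase. Then comes a reaction energy on the endo meta path of -34.0 kcal/mol in electronic energy between the separate, relaxed molecules of the two sides at ωB97M-V/def2-TZVP//B3LYP-D3(BJ)/def2-SVP in the gas phase. The fourth is a reaction energy on the exo ortho path of -30.6 kcal/mol in electronic energy between the separate, relaxed molecules of the two sides at ωB97M-V/def2-TZVP//B3LYP-D3(BJ)/def2-SVP in the gas phase.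

Does the reaction energy go along with the barrier here?

Among the four paths, in every pair that differs in both, the lower barrier in electronic energy above the separated molecules at ωB97M-V/def2-TZVP//B3LYP-D3(BJ)/def2-SVP in the gas phase goes with the lower reaction energy between the separate, relaxed molecules of the two sides.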